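The forecaster's first thought, as I retell it: the forecaster pictured a single unimolecular event in which nothing from outside takes part. I start from the same drawing, `CN[O:8][CH2:2][O:4][CH:6](C)C`. O8 carries the nitrogen on one side and the methylene carbon C2 on the other. C2 is bonded to O4. O4 is bonded to C6, the carbon with two methyl groups. The products are `CN[O:8][CH:6](C)C` and `[O:4]=[CH2:2]`. So the bookkeeping is plain. C6-O4 breaks. C2-O8 breaks. C6-O8 forms. C2-O4 rises to a double bond. The reacting atoms C2, O4, C6 and O8 close a ring of four atoms at the saddle point.

Now the reasoning toward the guesses. The forecaster reasoned that moving a saturated alkyl carbon across the bridge between two oxygens should be costly. It thought the migrating carbon would have to pass through a flattened state short of electrons. The forecaster argued that the two methyl groups would steady positive charge on C6. The forecaster pictured something like a tight ion pair that would be expelling the carbonyl fragment as it rebonds. It reasoned that the nitrogen on O8 would make that oxygen depart and accept more readily, so the cost should come down somewhat. For the methylene-to-oxygen bond, the forecaster expected a clear stretch, since the growing double bond on C2 was thought to pay for the loss. For C6-O4, the forecaster expected a greater stretch still, because the migrating carbon should sit between both oxygens with a weak grip from each. With both breaking bonds thought to be partway gone, the forecaster concluded that the saddle point should lie in the middle of the path.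

I turn to the optimised saddle point. I take the isopropyl side as my starting question: how long is the bond that lets C6 go? The reactant has a C6-O4 distance of 1.44 Å at the reactant end of the path, and the saddle point has a C6-O4 distance of 2.44 Å at the transition state. On this length, the forecast of 2.15 Å for C6-O4 is 0.29 Å shorter than the calculated value.

Next the methylene side. I find a C2-O8 distance of 1.41 Å at the reactant end of the path and then a C2-O8 distance of 1.54 Å at the transition state. The forecast of 1.95 Å for C2-O8 is 0.41 Å longer than the calculated value.

The new contact comes next. The structure shows a C6-O8 distance of 2.25 Å.

How far has each bond come? A convention is needed here: bond orders are Wiberg bond orders in the IAO basis and charges are IAO charges, at B3LYP-D3(BJ)/def2-SVP. Then C6-O4 stands at 75% of its change in bond order at the transition state, while C2-O8 stands at 27% of its change in bond order. For the forming bond, C6-O8 stands at 32% of its change in bond order. Over all of them, the three forming and breaking bonds have made 45% of their change in bond order on average. As to where the saddle point lies, the blind forecast that the transition state would be central holds: the transition state is central.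

Only the height is left. I fix the convention once: what follows is electronic energy at ωB97M-V/def2-TZVP on geometries from B3LYP-D3(BJ)/def2-SVP in the gas phase wherever nothing else is named, with each barrier counted from the minimum at the reactant end of the path. The end points differ by a reaction energy in electronic energy between the minima at the two ends of the path at ωB97M-V/def2-TZVP//B3LYP-D3(BJ)/def2-SVP in the gas phase that comes to 9.7 kcal/mol. The climb to the four-atom ring comes out as a barrier of 72.3 kcal/mol in electronic energy above the minimum at the reactant end of the path at ωB97M-V/def2-TZVP//B3LYP-D3(BJ)/def2-SVP in the gas phase. Concerning that height, the blind forecast of 48.0 kcal/mol for the barrier in electronic energy above the minimum at the reactant end of the path at ωB97M-V/def2-TZVP//B3LYP-D3(BJ)/def2-SVP in the gas phase lies 24.3 kcal/mol under the calculated value.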